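`[F:3][C:2][F:9].CC(C)(c1cccc(Cl)c1)[C:4]#[CH:8]`

Which bonds have to be made and which have to be broken among C2-C8, C2-C4 and C8-C4 in `[F:3][C:2][F:9].CC(C)(c1cccc(Cl)c1)[C:4]#[CH:8]>>CC(C)(c1cccc(Cl)c1)[C:4]1=[CH:8][C@@:2]1([F:3])[F:9]`?

As drawn, from left to right, this step is an addition of a singlet carbene to an alkyne (a cyclopropene forms).

What does the carbene bring to the step? In `[F:3][C:2][F:9]`, difluorocarbene, C2 is the one carbon atom. It holds F3 and F9 and nothing else, with two bonds drawn to it, and no formal charge stands on any of its atoms.

What does the alkyne bring? In `CC(C)(c1cccc(Cl)c1)[C:4]#[CH:8]` a triple bond joins C4 and C8, and the two ends of that bond are unlike. C8 is the terminal carbon and bears one hydrogen. C4 bears no hydrogen; its other bond goes to a quaternary carbon, which also holds two methyl groups and a benzene ring. That ring carries chlorine meta to the point of attachment, and it has no bond to C4 itself.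

Which bonds change as drawn? Two bonds form, C2-C8 and C2-C4, and both start from the same carbon, C2. C8-C4 is a triple bond on the left of the arrow and a double bond on the right. No bond is drawn as breaking.

What is new in `CC(C)(c1cccc(Cl)c1)[C:4]1=[CH:8][C@@:2]1([F:3])[F:9]`? A three-membered ring of C2, C4 and C8 has closed, with the double bond between C4 and C8 inside it. C2 now has four bonds and bears F3 and F9, C8 keeps its hydrogen, and C4 keeps the quaternary carbon.

Barriers from the separated molecules, in electronic energy, in the gas phase, on geometries optimised at B3LYP-D3(BJ)/def2-SVP.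

The barrier of this step: 5.7 kcal/mol at B3LYP-D3(BJ)/def2-SVP; 12.2 kcal/mol at ωB97M-V/def2-TZVP; the move, +6.5 kcal/mol.

Eight of ten of the 46 steps of its class computed alike show a move between +5.7 kcal/mol and +7.3 kcal/mol, with a median of +6.7 kcal/mol: this step lies inside that span.

In eight of ten or more of these steps the class's median, added to the barrier at B3LYP-D3(BJ)/def2-SVP, gave the barrier at ωB97M-V/def2-TZVP to within 1.0 kcal/mol: on a next step of the class computed alike allow for that much.

This step's own sum, 12.4 kcal/mol, misses its barrier at ωB97M-V/def2-TZVP by 0.2 kcal/mol: within the allowance; taken as it is, the barrier at B3LYP-D3(BJ)/def2-SVP misses that at ωB97M-V/def2-TZVP by 6.5 kcal/mol; this step is one of the 46 steps counted.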